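`C[S@:4](=O)c1cccc(OC(F)(F)F)c1.FC(F)(F)[C:7](=[O:8])[O:1][OH:3]`

Look at what sits around the sulfur, class: S4 carries a methyl group, an oxygen and an aryl ring that bears a trifluoromethoxy group. Now the other partner. O3 holds H3 and is bonded to O1, and O1 is bonded to C7, which carries O8 as its carbonyl oxygen and also a trifluoromethyl group. You can write the step like this: `C[S@:4](=O)c1cccc(OC(F)(F)F)c1.FC(F)(F)[C:7](=[O:8])[O:1][OH:3]>>C[S:4](=O)(c1cccc(OC(F)(F)F)c1)=[O:3].FC(F)(F)[C:7]([OH:8])=[O:1]`.

What has to change? S4-O3 forms and H3-O8 forms, while O3-H3 breaks and O3-O1 breaks. That is two bonds forming and two breaking. In the drawing, O1-C7 rises to a double bond and C7-O8 drops to a single bond. The step drawn here, read from left to right, is an oxidation of a sulfoxide to a sulfone by a peracid. The barrier is computed for the neutral sulfoxide and the neutral peracid in the gas phase, so it gives no rate, and this step alone does not show how a sulfoxide compares with its sulfide.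

The saddle point and the minima on both sides were optimised at B3LYP-D3(BJ)/def2-SVP, and every other level you meet today is a single point on those geometries. So what do you want to ask? How high is the barrier at the level of the geometry? What do the other levels give for this same saddle point, and how large is each shift?

Let us fix the convention for the numbers. What follows is electronic energy at B3LYP-D3(BJ)/def2-SVP in the gas phase, with each barrier counted from the complex of the two partners, wherever nothing else is named. The sulfoxide and the peracid face a 9.4 kcal/mol barrier at B3LYP-D3(BJ)/def2-SVP in the gas phase, in electronic energy, above the complex of the two partners. And the whole step? The path ends with a -67.1 kcal/mol reaction energy at B3LYP-D3(BJ)/def2-SVP in the gas phase, in electronic energy, between the minima at the two ends of the path.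

What does B3LYP/def2-SVP make of the same structures? The calculation assigns the step a 7.0 kcal/mol barrier at B3LYP/def2-SVP//B3LYP-D3(BJ)/def2-SVP in the gas phase, in electronic energy, above the complex of the two partners. Its two ends are joined by a -67.9 kcal/mol reaction energy at B3LYP/def2-SVP//B3LYP-D3(BJ)/def2-SVP in the gas phase, in electronic energy, between the minima at the two ends of the path. From B3LYP-D3(BJ)/def2-SVP to B3LYP/def2-SVP//B3LYP-D3(BJ)/def2-SVP the barrier, counted from the complex of the two partners, falls by 2.4 kcal/mol; both barriers are in electronic energy in the gas phase.

One more remains. What do you get there? The saddle point now stands for a 19.7 kcal/mol barrier at M06-2X/def2-TZVP//B3LYP-D3(BJ)/def2-SVP in the gas phase, in electronic energy, above the complex of the two partners. For the two ends of the path, the computed value is a -81.2 kcal/mol reaction energy at M06-2X/def2-TZVP//B3LYP-D3(BJ)/def2-SVP in the gas phase, in electronic energy, between the minima at the two ends of the path. From B3LYP-D3(BJ)/def2-SVP to M06-2X/def2-TZVP//B3LYP-D3(BJ)/def2-SVP the barrier, counted from the complex of the two partners, rises by 10.3 kcal/mol; both barriers are in electronic energy in the gas phase. M06-2X/def2-TZVP puts the barriers of this class too high, and here B3LYP-D3(BJ)/def2-SVP happens to be the better guide: in the gas phase it gives this step an electronic barrier of 9.4 kcal/mol above the complex of the two partners.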